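Student: What happens when `[H]/N=C\CC(C)(N)N` falls apart into `C=C(C)N` and `[H]/N=C\N`, and how high is the climb?

Tutor: Let me begin with what somebody thought who saw only the drawn structures. The forecaster pictured the amino nitrogen swinging over from one carbon to the other in a single four-centre event. Here is the labelled reaction, so that we speak of the same atoms: `[H]/N=[CH:3]\[CH2:9][C:4](C)(N)[NH2:5]>>C[C:4](N)=[CH2:9].[H]/N=[CH:3]\[NH2:5]`. In the reactant N5 is an amino nitrogen on C4, and C4 also carries a methyl group and a further amino group. C4 is joined to the methylene carbon C9, and C9 is joined to the imine carbon C3. Going to the products, N5-C3 forms. C9-C3 breaks, and C4-N5 breaks as well. C4-C9 rises to a double bond. The four reacting atoms C3, C9, C4 and N5 make up the ring at the transition state.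

Now the reasoning toward the barrier. The forecaster argued that the lone pair on the migrating nitrogen could attack the imine carbon as a nucleophile, and it reasoned that this should ease the climb. The forecaster thought that the remaining amino group and the methyl group would steady the carbon that gives up the nitrogen. Against this, it reasoned that a small cyclic arrangement would be costly. The forecaster also reasoned that two sigma bonds would have to go while only one new sigma bond is made. From the balance of these thoughts it guessed its value for the barrier.

On the geometry, the forecaster expected the departing carbon-nitrogen bond to be stretched but still partly in place. It expected the new carbon-nitrogen contact to be the closer of the two, since it thought that attack on an imine carbon should happen at close range. With making and breaking judged to be about equally advanced, the forecaster concluded that the transition state would lie in the middle of the path.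

Let us go through the calculation in the same spirit, geometry before energy. Take the bond that N5 gives up. The optimised reactant has C4-N5 at 1.47 Å at the reactant end of the path, and the saddle point has C4-N5 at 2.05 Å at the transition state. The forecast of 2.05 Å for C4-N5 came out exactly right, which counts as a hit. Next the bond that N5 makes. The saddle point shows N5-C3 at 1.60 Å, and in the product the same pair of atoms stands as N5-C3 at 1.37 Å at the product end of the path. On this distance, the blind forecast of 1.90 Å for N5-C3 at the transition state came out 0.30 Å too long. The carbon-carbon bond of the ring goes from C9-C3 at 1.51 Å at the reactant end of the path to C9-C3 at 1.64 Å at the transition state.

How far has each bond come in electronic terms? A word on the terms: by bond order is meant the Wiberg bond order in the IAO basis, by charge the IAO charge, at B3LYP-D3(BJ)/def2-SVP. For the nitrogen, N5-C3 has made 62% of its change in bond order at the transition state, and C4-N5 has made 61% of its change in bond order. For the carbon-carbon bond, C9-C3 has made 21% of its change in bond order. As to the sequence, along the path N5-C3 and C4-N5 change together, and along the path C9-C3 lags behind N5-C3. Over the whole set, the three forming and breaking bonds have made 48% of their change in bond order on average at the transition state. As for where the saddle point lies, the blind forecast that the transition state would be central holds: the transition state is central.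

That leaves your second question, the height. The convention comes before the value: what follows is electronic energy at ωB97M-V/def2-TZVP on geometries from B3LYP-D3(BJ)/def2-SVP in the gas phase wherever nothing else is named, with each barrier counted from the minimum at the reactant end of the path. The two ends of the path are separated by a reaction energy of 4.1 kcal/mol in electronic energy between the minima at the two ends of the path at ωB97M-V/def2-TZVP//B3LYP-D3(BJ)/def2-SVP in the gas phase. Between them the molecule has to pass over a 65.0 kcal/mol barrier in electronic energy above the minimum at the reactant end of the path at ωB97M-V/def2-TZVP//B3LYP-D3(BJ)/def2-SVP in the gas phase. Here the blind forecast of 38.0 kcal/mol for the barrier in electronic energy above the minimum at the reactant end of the path at ωB97M-V/def2-TZVP//B3LYP-D3(BJ)/def2-SVP in the gas phase came out 27.0 kcal/mol too low.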